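The question set: trace the reaction `CC(C)(C)[C:1]#[N+:8][CH2-:2].Br[C:4]#[CH:9]>>CC(C)(C)[C:1]1=[N:8][CH2:2][C:4](Br)=[CH:9]1` along its path, from the structures to the barrier and the reaction energy. Begin with the groups on the reacting atoms. In the nitrile ylide, C1 carries the tert-butyl group and is bonded to N8, which bears the formal positive charge. N8 is bonded in turn to C2, a methylene end with the formal negative charge. In the alkyne, C4 carries the bromine atom and C9 carries the single hydrogen, and a triple bond joins them.

Two new bonds are drawn: C1-C9 joins the carbon bearing the tert-butyl group to the hydrogen-bearing alkyne carbon, and C2-C4 joins the methylene end to the bromine-bearing alkyne carbon. Each of the two new bonds links one end of the ylide to one end of the alkyne, so the three atoms C1, N8 and C2 and the two atoms C9 and C4 make up the ring. C9-C4 and C1-N8 are each drawn triple on the left and double on the right. The bromine stays on C4 and the tert-butyl group stays on C1 in the drawing. The product as drawn holds a five-membered ring with one nitrogen atom.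

The step drawn here, read from left to right, is a 1,3-dipolar cycloaddition of a nitrile ylide to an alkyne. The path has a single stage.

Two conventions apply to the numbers below. The level is B3LYP-D3(BJ)/def2-SVP in the gas phase, the energies are given in electronic energy and a barrier is counted from the complex of the two partners, unless something else is named. By bond order is meant the Wiberg bond order in the IAO basis, by charge the IAO charge.

The atoms to look at along the path are C1 and C9 on one side, C2 and C4 on the other. The point at 2% of the stretch of the path in which the bonds change has an electronic energy at B3LYP-D3(BJ)/def2-SVP in the gas phase of 7.1 kcal/mol above the complex of the two partners, with 2.70 Å for C1-C9 (bond order 0.07), 2.87 Å for C2-C4 (0.06).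

Where does the transition state lie? The transition state comes at 22% of the stretch of the path in which the bonds change. What are C1-C9 and C2-C4 at that point? The point at 22% of the stretch of the path in which the bonds change has an electronic energy at B3LYP-D3(BJ)/def2-SVP in the gas phase of 9.2 kcal/mol above the complex of the two partners, with 2.55 Å for C1-C9 (bond order 0.18), 2.52 Å for C2-C4 (0.18). How far have the bond changes come there? Judged by how far the bond changes have come at the transition state, 16% on average (under 40% early, over 60% late), the transition state is early; the per cent of the stretch says where it lies on the way, which is another measure. How high does the transition state stand above the complex of the two partners? The calculation gives a 9.2 kcal/mol barrier above the complex of the two partners, in electronic energy at B3LYP-D3(BJ)/def2-SVP in the gas phase. Beside it stands a 10.6 kcal/mol barrier above the complex of the two partners, in electronic energy at ωB97M-V/def2-TZVP//B3LYP-D3(BJ)/def2-SVP in the gas phase.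

How long are C1-C9 and C2-C4 on the far side of the transition state? The point at 73% of the stretch of the path in which the bonds change has an electronic energy at B3LYP-D3(BJ)/def2-SVP in the gas phase of 38.6 kcal/mol below the complex of the two partners, with 2.10 Å for C1-C9 (bond order 0.73), 1.65 Å for C2-C4 (0.92). The path goes on beyond the point at 73% of that stretch: the energy there is still 56.7 kcal/mol above the minimum at the product end of the path. The step has a reaction energy of -95.3 kcal/mol between the minima at the two ends of the path, in electronic energy at B3LYP-D3(BJ)/def2-SVP in the gas phase.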